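`[cH:9]1[cH:1][n:4][n:3][cH:11][n:5]1.CC(=O)N[C:8](C)=[CH2:2]>>CC(=O)N[C@:8]1(C)[C@H:1]2[CH:9]=[N:5][C@H:11]([N:3]=[N:4]2)[CH2:2]1`

`[cH:9]1[cH:1][n:4][n:3][cH:11][n:5]1.C[C:8](C)=[CH2:2]>>C[C:8]1(C)[C@H:1]2[CH:9]=[N:5][C@H:11]([N:3]=[N:4]2)[CH2:2]1`

Taken from left to right as drawn, each of the two reactions is a Diels-Alder reaction of an azine with an alkene or allene.

The acetamido member and the methyl member start from one azine, a six-membered ring of the carbons C1, C9 and C11 and the nitrogens N3, N4 and N5. On the left-hand side of each reaction, this ring stands beside a separate alkene whose C8-C2 double bond ends in the methylene carbon C2; the right-hand side is one bicyclic molecule. Two bonds are new there: C1-C8 and C11-C2. C8-C2 drops to a single bond. Within the former azine ring, C1-N4, N3-C11, C9-C1 and C11-N5 each drop to a single bond, while N4-N3 and C9-N5 each rise to a double bond. C1 and C11 are thereby joined by three bridges of two atoms: C9-N5, N4-N3 and C8-C2. The one group changed stands on C8. In the acetamido member it is the acetamido group, bound to C8 through its nitrogen; in the methyl member it is a methyl group. On both sides of each reaction, that group sits directly on C8, an atom whose bonds change: on the left-hand side at the substituted end of the alkene, on the right-hand side on a ring carbon bonded to C1 and C2.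

In the solvent model no structure is relaxed again: reactants and products stand as optimised in the gas phase; right-hand side less left-hand side, taken between the separate, relaxed molecules of the two sides: that is either member's reaction energy; only the medium changes; the reaction energies stay electronic and at B3LYP-D3(BJ)/def2-SVP; lower means further towards the negative; at 1.0 kcal/mol or less apart, two reaction energies are too close to call. The acetamido member's reaction energy in the gas phase amounts to -12.0 kcal/mol, the methyl member's to -13.7 kcal/mol, so that the methyl member lies 1.7 kcal/mol lower. The acetamido member has a reaction energy of -11.1 kcal/mol in a conductor-like polarizable continuum model of toluene, the methyl member one of -13.2 kcal/mol; the two differ by 2.1 kcal/mol, with the methyl member the lower. Run the methyl member's reaction forwards and the acetamido member's backwards, on paper: the energy of that exchange is the methyl member's reaction energy less the acetamido member's. As the medium changes, the acetamido member's reaction energy shifts by +0.9 kcal/mol, the methyl member's by +0.5 kcal/mol; the difference reads -1.7 kcal/mol in the gas phase and -2.1 kcal/mol in the conductor-like model of toluene and so changes by 0.4 kcal/mol. For 319 counted pairs from 277 reactions of the class, a reaction energy shifts by 0.9 kcal/mol in the median, a difference by 0.4 kcal/mol (sizes only); eight in ten differences change by 0.7 kcal/mol at most; a lower member is named in the gas phase in 233 pairs; in the conductor-like model of toluene that member stays lower in 217, gives way in none, and the call is too close in 16; this pair was itself counted for the class. Given a further pair from this class, take the difference in the conductor-like model of toluene to be its value in the gas phase: within 0.7 kcal/mol of that value eight times out of ten; the lower member stays the lower in 217 of 233 pairs that can be ranked; for a single reaction energy the median shift is 0.9 kcal/mol: at least twice a difference's 0.4 kcal/mol; the 0.7 kcal/mol reflects how the differences scatter, not how accurate the continuum model is. Carried over unchanged, this pair's difference would be off by 0.4 kcal/mol, within the 0.7 kcal/mol allowed; the methyl member stays the lower member, in the gas phase and in the conductor-like model of toluene.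

How often such an estimate holds was counted on some computed cases of the class; for further cases it may hold less often.

On the same geometries the more reliable ωB97M-V/def2-TZVP gives gas-phase reaction energies of -17.3 kcal/mol for the acetamido member and -17.8 kcal/mol for the methyl member. By those values the two reaction energies are too close to rank. In toluene, by the same solvent shifts as above, they become -16.4 kcal/mol for the acetamido member and -17.3 kcal/mol for the methyl member, so there the two reaction energies are too close to rank.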